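What could the forecaster see, and what could it not? It had the two structures, the bonds that change, the level and the medium; it had no number of the calculation. The step as drawn is `[N-:1]=[N+:2]=[O:5].O=[N+]([O-])[C:3]1=[CH:6]CCC1>>O=[N+]([O-])[C@@:3]12CCC[C@@H:6]1[O:5][N:2]=[N:1]2`. The step drawn here, read from left to right, is a 1,3-dipolar cycloaddition of nitrous oxide to an alkene. Partner A is `[N-:1]=[N+:2]=[O:5]`, which bears N1, N2 and O5, and partner B is `O=[N+]([O-])[C:3]1=[CH:6]CCC1`, which bears C3 and C6.

The drawing itself gives a fair amount. In partner A, N1 is the terminal nitrogen, N2 the central one, and O5 stands at the other end. In partner B, a five-membered carbon ring holds a double bond between C3 and C6, and C3 carries the nitro group. O5-C6 and N1-C3 are the two new bonds. They close a new five-membered ring made of N1, N2, O5, C6 and C3. C6-C3 drops to a single bond, and O5-N2 drops to a single bond. What the drawing cannot tell is what all this costs, how long the new bonds are at the saddle point, and how far along the path that saddle point lies.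

From these structures the forecaster reasoned that nitrous oxide would be a reluctant partner. It expected partner A to give up much of its strong internal bonding before gaining the two new bonds. The oxygen end should form its bond to carbon only at considerable cost. The forecaster took sending N1 to the carbon with the nitro group to be the mismatched choice (probably a mistake, since the usual polarity matches O5, as the nucleophilic end, with the electrophilic C6), and expected that to add to the cost. Bringing two molecules together should push the barrier in free energy up further. The forecaster expected the nitrogen-carbon bond to be more developed than the oxygen-carbon bond at the saddle point, with both still long. It concluded that the transition state would be central.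

Each of these claims can be put to the test, starting with the distances. How long is the new bond at the oxygen end? The optimised structure has an O5-C6 distance of 2.03 Å at the transition state. The forecast of 2.28 Å for O5-C6 is 0.25 Å longer than the calculated value. And at the nitrogen end? Here the calculation has an N1-C3 distance of 2.05 Å. The forecast of 2.10 Å for N1-C3 is 0.05 Å longer than the calculated value and counts as a hit. For scale, the path ends with an O5-C6 distance of 1.45 Å at the product end of the path and an N1-C3 distance of 1.47 Å.

How much bond stands behind those distances? By bond order is meant the Wiberg bond order in the IAO basis, by charge the IAO charge, at B3LYP-D3(BJ)/def2-SVP. The bond order of O5-C6 at the transition state, 0.36, and that of N1-C3, 0.39, are about the same. Among the bonds already present, the saddle point has O5-N2 with a bond order of 1.38 at the transition state, C6-C3 with a bond order of 1.39 and N1-N2 with a bond order of 2.12. How far have the forming bonds come on their way? O5-C6 has made 39% of its change in bond order, and N1-C3 has made 40% of its change in bond order. On average the two forming bonds stand at 40% of their change in bond order. The blind forecast that the transition state would be central does not hold: the saddle point is early.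

What does the course of the change look like? Along the path the bonds change in one stage, and along the path N1-C3 and O5-C6 change together. Does charge pass between the partners? Partner A has taken up 0.11 e of charge at the transition state, and partner B has given up 0.11 e of charge at the transition state. And which pairing of frontier orbitals is the closer one? The gap from the HOMO of partner A to the LUMO of partner B at B3LYP-D3(BJ)/def2-SVP, 7.0 eV, and the gap from the HOMO of partner B to the LUMO of partner A at B3LYP-D3(BJ)/def2-SVP, 7.2 eV, are about the same.

That leaves the price, and its terms have to be fixed before any figure means anything. Unless something else is named, an energy here is a free energy (harmonic, 1 atm) at M06-2X/def2-TZVP on geometries from B3LYP-D3(BJ)/def2-SVP in the gas phase and a barrier is counted from the separated molecules. What does it take to bend each partner into its shape at the saddle point? The electronic distortion energy of partner A at B3LYP-D3(BJ)/def2-SVP in the gas phase, 33.1 kcal/mol, is larger than that of partner B, 9.0 kcal/mol. Against that stands an electronic interaction energy of -19.7 kcal/mol between the two distorted partners at the transition state at B3LYP-D3(BJ)/def2-SVP in the gas phase. The 33.1 kcal/mol of electronic energy to distort partner A, the 9.0 kcal/mol of electronic energy to distort partner B and the electronic interaction energy of -19.7 kcal/mol between them add up to the barrier of 22.4 kcal/mol in electronic energy above the separated molecules at B3LYP-D3(BJ)/def2-SVP in the gas phase. Does a surrounding medium alter this? The barrier, counted from the separated molecules, moves by 0.4 kcal/mol on the way from the gas phase into the SMD (solvation model based on density) continuum model of acetonitrile, at B3LYP-D3(BJ)/def2-SVP, in electronic energy: the two values count as about the same. What separates the two ends of the step? The calculation has a 5.2 kcal/mol reaction energy in free energy (harmonic, 1 atm) between the separate, relaxed molecules of the two sides at M06-2X/def2-TZVP//B3LYP-D3(BJ)/def2-SVP in the gas phase. The last question is the height of the barrier in free energy, and how much it depends on the method. With the saddle point and the minima on both sides kept as optimised at B3LYP-D3(BJ)/def2-SVP, the barrier in free energy (harmonic, 1 atm) above the separated molecules in the gas phase comes to 34.8 kcal/mol at B3LYP-D3(BJ)/def2-SVP, 38.3 kcal/mol at M06-2X/6-311+G(d,p), 39.6 kcal/mol at ωB97X-D/6-311+G(d,p), 43.2 kcal/mol at ωB97X-D/def2-TZVP and 42.4 kcal/mol at M06-2X/def2-TZVP. The blind forecast of 36.0 kcal/mol for the barrier in free energy (harmonic, 1 atm) above the separated molecules at M06-2X/def2-TZVP//B3LYP-D3(BJ)/def2-SVP in the gas phase lies 6.4 kcal/mol under the calculated value.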